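On the left stands `O=[C:3]=[C:4](F)F`. C3 is doubly bonded to the oxygen and to C4, and C4 carries two fluorine atoms. Next to it stands `COC(OC)[C:8]#[C:5]C(F)(F)F`. C8 and C5 are the two ends of a triple bond; C8 carries a carbon with two methoxy groups and one hydrogen, and C5 carries a trifluoromethyl group. The reaction as drawn is `O=[C:3]=[C:4](F)F.COC(OC)[C:8]#[C:5]C(F)(F)F>>COC(OC)[C:8]1=[C:5](C(F)(F)F)[C:3](=O)[C:4]1(F)F`. As drawn, from left to right, this step is a [2+2] cycloaddition of a ketene with an alkyne to a cyclobutenone.

Two bonds form, C4-C8 and C3-C5, and each joins a carbon of the ketene to a carbon of the alkyne. C4-C3 drops to a single bond. C5-C8 is drawn triple on the left and double on the right. The product `COC(OC)[C:8]1=[C:5](C(F)(F)F)[C:3](=O)[C:4]1(F)F` holds a four-membered ring. That ring runs from C3 to C4, on to C8, on to C5 and back to C3. C3 keeps its oxygen, C4 keeps both fluorine atoms, and C5 and C8 keep their groups. The drawing leaves open how the two new bonds are timed and how high the path climbs.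

Throughout, the level is B3LYP-D3(BJ)/def2-SVP in the gas phase, the energies are given in electronic energy and a barrier is counted from the complex of the two partners, unless something else is named. Likewise, bond orders are Wiberg bond orders in the IAO basis.

Where on the path does the transition state lie? The transition state comes at 13% of the stretch of the path in which the bonds change. The atoms to watch there are C3 and C5 on one side and C4 and C8 on the other. Once 13% of the stretch of the path in which the bonds change lies behind, the electronic energy at B3LYP-D3(BJ)/def2-SVP in the gas phase has come to 11.3 kcal/mol above the complex of the two partners; C4-C8 measures 2.84 Å (bond order 0.08), C3-C5 measures 2.01 Å (0.30).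

How high is the barrier? The calculation gives a barrier that comes to 11.3 kcal/mol above the complex of the two partners, in electronic energy at B3LYP-D3(BJ)/def2-SVP in the gas phase. Beside it stands a barrier that comes to 14.1 kcal/mol above the complex of the two partners, in electronic energy at ωB97M-V/def2-TZVP//B3LYP-D3(BJ)/def2-SVP in the gas phase.

Is the transition state early or late? Early or late is judged here by the bond orders: on average the two forming bonds have come 20% of their way at the transition state (early under 40%, late over 60%), which makes it early; the place on the way, in per cent of the stretch, is a second measure. Which of the two new bonds has come further at that point? At the transition state, C4-C8 is less advanced than C3-C5.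

Do the two bonds change together or one after the other? Along the path C4-C8 lags behind C3-C5. Where on the stretch does each pass its midpoint? C3-C5 is half changed at 18% of the stretch of the path in which the bonds change, and C4-C8 is half changed at 66% of that stretch. The path runs in two stages through a single transition state, with no minimum between them.

Now the eye goes to C4 and C8, and to the C3-C5 distance beside them. Once 50% of the stretch of the path in which the bonds change lies behind, the electronic energy at B3LYP-D3(BJ)/def2-SVP in the gas phase has come to 1.7 kcal/mol above the complex of the two partners; C4-C8 measures 2.47 Å (bond order 0.32), C3-C5 measures 1.55 Å (0.80). The point at 50% of that stretch is not the path's end: its energy stands 70.0 kcal/mol above the minimum at the product end of the path. The step has a -68.3 kcal/mol reaction energy between the minima at the two ends of the path, in electronic energy at B3LYP-D3(BJ)/def2-SVP in the gas phase.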